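`CO[C@@H]1C(c2ccc(C#N)c(Cl)c2C)=NN2C[C:3](=[O:7])C[C@@H]12.[FeH2:4]<-1<-2(<-[P](C)(CC[NH:8]1CC[P:6]2(C)C)C)<-[C-]#[O+]`

Bonds change at the ketone carbon C3 and at the iron Fe4: `CO[C@@H]1C(c2ccc(C#N)c(Cl)c2C)=NN2C[C:3](=[O:7])C[C@@H]12.[FeH2:4]<-1<-2(<-[P](C)(CC[NH:8]1CC[P:6]2(C)C)C)<-[C-]#[O+]>>CO[C@@H]1C(c2ccc(C#N)c(Cl)c2C)=NN2C[C@@H:3]([O-:7])C[C@@H]12.[FeH+:4]<-1<-2(<-[P](C)(CC[NH:8]2CC[P:6]1(C)C)C)<-[C-]#[O+]`. In the drawing C3-H4a forms, and Fe4-H4a breaks. The step is a hydride transfer from iron to a carbonyl carbon, which gives an ion pair. The ligands of Fe4 at the start include carbon monoxide and an amine pincer with two dimethylphosphino arms. The hydrides H4b and H4a complete the set around the iron. The source of the structures and energies is OrbMol v2, a neural network potential. All three points were computed with paired spins, as a singlet. At the start the two molecules make up a single complex. The ketone sits in a five-membered ring, fused to a second five-membered ring that carries the aryl group, and the two rings share a nitrogen.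

The forecaster saw the drawing, the kind of step, the method and a note on the starting form, but no number. The forecaster read H4a, opposite the other hydride H4b, as weakly held and strongly hydridic, with the electron-rich phosphine arms adding to the push and the carbon monoxide draining the iron only in part. The forecaster judged C3 an unhindered ring carbonyl, mildly activated by the ring nitrogen on its neighbouring carbon and ready to take the hydride in an outer-sphere approach. H8 was taken to form a hydrogen bond to O7 from the start, and that contact was thought to strengthen as charge built on oxygen, helping both the saddle point and the product. Separating charge in the gas phase was judged costly, yet a tight ion pair and the strong donation of H4b toward the vacant site argued for only a modest uphill step and a low barrier. From a mildly uphill step, the forecaster also reasoned that the saddle point lay somewhat late but still near the middle.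

The calculation located that saddle point, and the moving hydrogen comes first. At the transition state C3-H4a comes to 1.61 Å. On C3-H4a at the saddle point the forecaster gave 1.58 Å, which is 0.03 Å too short. Fe4-H4a is 1.63 Å at the transition state. For Fe4-H4a at the saddle point the forecast stood at 1.72 Å, 0.09 Å too long. The ketone and the pincer supply the other distances. O7-C3 is 1.24 Å at the saddle. O7···H8 is 2.10 Å at the saddle. N8-H8 is 1.03 Å at the saddle point. At the transition state Fe4-H4b comes to 1.55 Å. Fe4-N8 comes to 2.07 Å in the transition state. Fe4-P6 is 2.20 Å in the transition structure. Bond lengths at the start and the end are left out, as too few were checked. The drawing leaves it out, but at the end H4a is still held by Fe4 as well. H8 stays on N8, and at the end it holds O7 in an ion pair, and its own move was not followed.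

The energies follow. OrbMol v2 was fitted to ωB97M-V/def2-TZVPD, and a small network trained at this level on like steps corrected its electronic energies. Zero-point energy is left out of the electronic energies, and a hydrogen moves in this step. Barriers are counted from the first minimum, as gas-phase electronic energy. The step carries a barrier of 6.3 kcal/mol. One conformer and arrangement of the partners was followed, and a lower one is not ruled out. The end lies 2.8 kcal/mol above the start. For the barrier the guess came to 9.0 kcal/mol, 2.7 kcal/mol too high. The forecast of 5.0 kcal/mol for end minus start proved 2.2 kcal/mol too high. The earlier and later steps of the cycle were left out.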